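The 2-furyl member: `C[N+:7]([B-:1](F)(F)[CH2:5][C:9](c1ccco1)=[CH2:8])=[CH2:4]>>C[N:7]([B:1](F)F)[CH2:4][CH2:8][C:9](c1ccco1)=[CH2:5]`

The 3,5-difluorophenyl member: `C[N+:7]([B-:1](F)(F)[CH2:5][C:9](c1cc(F)cc(F)c1)=[CH2:8])=[CH2:4]>>C[N:7]([B:1](F)F)[CH2:4][CH2:8][C:9](c1cc(F)cc(F)c1)=[CH2:5]`

Each of the two reactions drawn here, read from left to right, is a transfer of the allyl group from boron to the imine carbon within the adduct of an allylborane with an imine, over a ring of six, giving an aminoborane.

One group is swapped between the two structures: C9 carries a 2-furyl ring in the 2-furyl member and a 3,5-difluorophenyl ring in the 3,5-difluorophenyl member. The rest of the drawing is shared, so one description covers both. Reactant first. N7 has a positive formal charge, a methyl group and a double bond to the methylene carbon C4. N7 is also bonded to B1, which has a negative formal charge and two fluorines. B1 holds the methylene carbon C5, C5 is bonded to C9, and C9 is double-bonded to the terminal methylene carbon C8. Going round the reacting atoms: B1, N7, C4, C8, C9, C5, and back to B1, a ring of six. Now the bond changes. The C8-C4 bond forms and the C5-B1 bond breaks. C9-C5 rises to a double bond, C8-C9 drops to a single bond, and N7-C4 drops to a single bond. Note on position: the swapped group is on C9, which is in neither the forming nor the breaking bond but sits next to both, bonded directly to C8 and to C5. Each product is a neutral aminoborane: N7 keeps its methyl group and holds B1, with its two fluorines, and C4. C4 is linked through C8 to C9, which bears the ring and a double bond to the terminal methylene carbon C5.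

For either member a barrier is the height above the reactant at its lowest located minimum; the kind of energy and the level stay the same throughout: electronic energy, at B3LYP-D3(BJ)/def2-SVP; no structure is optimised anew in the solvent model: the geometries are the gas-phase ones; two barriers that lie 1.0 kcal/mol or less apart count as too close to call.

The barriers in the gas phase are 3.3 kcal/mol for the 2-furyl member and 5.2 kcal/mol for the 3,5-difluorophenyl member: the 2-furyl member has the lower barrier, by 1.9 kcal/mol.

In a conductor-like polarizable continuum model of acetonitrile, the 2-furyl member has a barrier of 4.7 kcal/mol and the 3,5-difluorophenyl member one of 6.6 kcal/mol: the two lie 1.9 kcal/mol apart, and the 2-furyl member has the lower barrier.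

The barriers move by +1.4 kcal/mol for the 2-furyl member and by +1.4 kcal/mol for the 3,5-difluorophenyl member between the gas phase and the conductor-like model of acetonitrile: taken as the 3,5-difluorophenyl member's barrier less the 2-furyl member's, the gap is +1.9 kcal/mol before the change and after, the same to the tenth.

With 182 pairs of 134 reactions of this class counted, the median size of a barrier's move is 2.0 kcal/mol, that of a gap's move 0.5 kcal/mol; 1.0 kcal/mol or less is the move of eight gaps in ten; where the gap is called in the gas phase, in 117 pairs, the order holds in the conductor-like model of acetonitrile in 102, turns in none and is too close to call in 15; this pair is one of those counted.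

With a further pair of the class in view, the gap in the gas phase carries over to the conductor-like model of acetonitrile as it is, within 1.0 kcal/mol in eight cases of ten; against a gap's 0.5 kcal/mol, a barrier's own median move is 2.0 kcal/mol: twice as much or more; none of these numbers says how accurate the continuum model is.

This pair's gap moves by 0.0 kcal/mol, within the allowance of 1.0 kcal/mol; the order of the two holds, with the 2-furyl member the lower in the gas phase as in the conductor-like model of acetonitrile.

How often such an estimate holds was counted on some computed cases of the class; for further cases it may hold less often.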